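Which bonds have to be made and broken when you read `CS[C:2](=[S:7])[O:8][C@:5]1(C(F)F)CCCC[CH2:9]1>>CS[C:2]([SH:7])=[O:8].FC(F)[C:5]1=[CH:9]CCCC1` from left to right? As drawn, from left to right, this step is a Chugaev elimination. Start with the hydrogen: H9-C9 breaks and H9-S7 forms, which takes H9 from a ring carbon to a sulfur atom. What else is lost? C5-O8 breaks, and that cuts the one molecule on the left into the two on the right.

Now look at what you start from. It is `CS[C:2](=[S:7])[O:8][C:5]1(C(F)F)CCCC[CH2:9]1`, a cyclohexane ring carrying a side chain through oxygen. What sits at C5? A difluoromethyl group, and C5 bears no hydrogen of its own. What sits at C9? This is a ring methylene carbon directly bonded to C5, and H9 is one of its two hydrogens. At C2 you find a methylsulfanyl group, and S7 is joined to C2 by a double bond.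

And what do you end with? One product is `FC(F)[C:5]1=[CH:9]CCCC1`, a cyclohexene. In that ring, C9-C5 rises to a double bond. The other product is `CS[C:2](=[O:8])[SH:7]`. There, O8-C2 rises to a double bond and C2-S7 drops to a single bond. How do the reacting atoms lie at the transition state? They form a ring of six atoms.

Energies, geometries and harmonic frequencies alike come from B3LYP-D3(BJ)/def2-SVP, gas phase; both reaction energies are differences between the separate, relaxed molecules of the two sides, product side less reactant side; the class is one in which one molecule becomes two. This step's reaction energy is 6.7 kcal/mol in electronic energy and 2.1 kcal/mol with zero-point energy: a correction of -4.6 kcal/mol. Zero-point energy is what vibrations hold even at absolute zero; two molecules made from one have fewer vibrations together than the one had. Across all classes, over 8,144 computed steps in which one molecule becomes two (none larger than 24 non-hydrogen atoms), the correction has a median of -3.8 kcal/mol, and four in five lie between -5.0 kcal/mol and -2.4 kcal/mol; for a step whose class is not counted, that gives: electronic reaction energy less 3.8 kcal/mol, margin 1.4 kcal/mol. Among 152 counted steps of this class the median correction is -5.0 kcal/mol; -5.5 kcal/mol to -4.5 kcal/mol holds four in five; this step lies inside that range. The reaction energy with zero-point energy of a further step of this class is estimated by its electronic reaction energy less 5.0 kcal/mol, the margin being 0.5 kcal/mol, that range's farthest reach from its median; neither margin says how accurate a reaction energy is at this level: each measures the spread of the correction. Worked on this step, the rule by the count of molecules gives 2.9 kcal/mol; computed: 2.1 kcal/mol; 0.8 kcal/mol apart, inside the count's margin of 1.4 kcal/mol. With the class's median instead, 6.7 kcal/mol less 5.0 kcal/mol makes 1.7 kcal/mol, 0.4 kcal/mol away from the computed 2.1 kcal/mol, inside the class's margin of 0.5 kcal/mol; on this step the class's rule is the closer of the two. On the same geometries the more reliable ωB97M-V/def2-TZVP gives this step an electronic reaction energy of +2.4 kcal/mol. With zero-point energy that makes -2.2 kcal/mol, which is downhill, not uphill.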